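`F/[CH:9]=[CH:4]/[CH:6]=[CH:2]/CCC/[CH:8]=[CH:7]/F`

We have two bonds to make on this board, C9-C7 and C2-C8, in `F/[CH:9]=[CH:4]/[CH:6]=[CH:2]/CCC/[CH:8]=[CH:7]/F>>F[C@@H:9]1[CH:4]=[CH:6][C@@H:2]2CCC[C@@H:8]2[C@H:7]1F`. C9-C7 forms at the fluorine-bearing ends, and C2-C8 forms where the tether begins and ends. Let us take the rest of the drawing slowly. Nothing is cut outright. C9-C4 drops to a single bond, C6-C2 drops to a single bond, C7-C8 drops to a single bond, and C4-C6 rises to a double bond. Three methylene groups link C2 and C8, so the drawn product carries a six-membered ring with a five-membered ring fused to it.

The step drawn here, read from left to right, is an intramolecular Diels-Alder reaction.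

At the saddle point of this step, the two rings meet at a reacting carbon-carbon bond and the ring fusion is cis. We have that saddle point and the minima on both sides as optimised at B3LYP-D3(BJ)/def2-SVP, and each other level on our board is a single point on those geometries. So two questions are open. How high is the barrier at the geometry's own level, and what does each of the other levels give?

We fix our convention now: the setting, unless another is named: electronic energy, B3LYP-D3(BJ)/def2-SVP, the gas phase, with a barrier measured from the reactant at its lowest located minimum. The calculation starts us off with a barrier that comes to 25.9 kcal/mol in electronic energy above the reactant at its lowest located minimum at B3LYP-D3(BJ)/def2-SVP in the gas phase. The single point with the next functional brings a barrier that comes to 24.1 kcal/mol in electronic energy above the reactant at its lowest located minimum at PBE0-D3(BJ)/def2-SVP//B3LYP-D3(BJ)/def2-SVP in the gas phase. We then write down a barrier that comes to 31.9 kcal/mol in electronic energy above the reactant at its lowest located minimum at ωB97X-D/6-311+G(d,p)//B3LYP-D3(BJ)/def2-SVP in the gas phase. The column closes with a barrier that comes to 33.0 kcal/mol in electronic energy above the reactant at its lowest located minimum at ωB97X-D/def2-TZVP//B3LYP-D3(BJ)/def2-SVP in the gas phase.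

Now we turn to the other end of the path, where the product stands, and keep the same order. The column opens with a reaction energy of -34.8 kcal/mol in electronic energy between the reactant and the product, each at its lowest located minimum at B3LYP-D3(BJ)/def2-SVP in the gas phase. Beside it we put a reaction energy of -44.0 kcal/mol in electronic energy between the reactant and the product, each at its lowest located minimum at PBE0-D3(BJ)/def2-SVP//B3LYP-D3(BJ)/def2-SVP in the gas phase. Under that comes a reaction energy of -39.6 kcal/mol in electronic energy between the reactant and the product, each at its lowest located minimum at ωB97X-D/6-311+G(d,p)//B3LYP-D3(BJ)/def2-SVP in the gas phase. The final entry is a reaction energy of -37.5 kcal/mol in electronic energy between the reactant and the product, each at its lowest located minimum at ωB97X-D/def2-TZVP//B3LYP-D3(BJ)/def2-SVP in the gas phase.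

How large is each shift in the barrier, set against the geometry's own level? We begin with the same neighbour as above: from B3LYP-D3(BJ)/def2-SVP to PBE0-D3(BJ)/def2-SVP//B3LYP-D3(BJ)/def2-SVP the barrier, counted from the reactant at its lowest located minimum, falls by 1.8 kcal/mol; both barriers are in electronic energy in the gas phase. For the next entry, from B3LYP-D3(BJ)/def2-SVP to ωB97X-D/6-311+G(d,p)//B3LYP-D3(BJ)/def2-SVP the barrier, counted from the reactant at its lowest located minimum, rises by 6.0 kcal/mol; both barriers are in electronic energy in the gas phase. And for the entry that closes the column, from B3LYP-D3(BJ)/def2-SVP to ωB97X-D/def2-TZVP//B3LYP-D3(BJ)/def2-SVP the barrier, counted from the reactant at its lowest located minimum, rises by 7.1 kcal/mol; both barriers are in electronic energy in the gas phase.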